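How high is the barrier of this step, and how far does that number depend on the kind of calculation behind it?

Let us begin with the drawing and settle the atoms, then turn to the energies: `O=[C:5]=[CH:6]F.C1CO[CH:8]=[CH:3]C1>>O=[C:5]1[C@H:6](F)[C@@H:8]2OCCC[C@H:3]12`. The step drawn here, read from left to right, is a [2+2] cycloaddition of a ketene with an alkene to a cyclobutanone.

Look at what sits on the reacting atoms. In the ketene, C5 is the central carbon: it carries the oxygen by a double bond and is joined to C6 by a second double bond. C6 carries a fluorine atom and a hydrogen atom. The alkene is a six-membered ring of five carbon atoms and one oxygen atom, and its one carbon-carbon double bond lies between C3 and C8. C8 is bonded directly to the ring oxygen and carries a hydrogen atom. C3 carries a hydrogen atom and is bonded to a methylene group of the ring. Three methylene groups in a row link C3 round to the ring oxygen, and none of them has a bond that changes.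

Now the bonds. C6-C8 forms, joining the fluorine-bearing carbon to the carbon beside the ring oxygen. C5-C3 forms as well, joining the carbonyl carbon to the other alkene carbon. C6-C5 drops to a single bond, and C3-C8 drops to a single bond.

The product has a new four-membered ring of C5, C6, C8 and C3, which shares C3-C8 with the six-membered ring. C5 is now a ring carbonyl carbon, C6 bears the fluorine and a hydrogen atom, and C8 bears the ring oxygen. The drawing also specifies the configuration at C6, C8 and C3.

On geometries from B3LYP-D3(BJ)/def2-SVP throughout: electronic energies in the gas phase, with barriers from the complex of the two partners. A complex of the two molecules lies 5.9 kcal/mol below them at B3LYP-D3(BJ)/def2-SVP, and the saddle point 1.1 kcal/mol below them: counted from the separated molecules the barrier would be negative, so the barriers here count from the complex. Keep basis-set superposition in mind: with a double-zeta basis, partners that sit close use each other's basis functions, so the complex and the saddle point both come out a few kcal/mol too low relative to the separated molecules. The barrier of this step: 4.8 kcal/mol at B3LYP-D3(BJ)/def2-SVP; 5.8 kcal/mol at B3LYP-D3(BJ)/def2-TZVP; the move, +1.0 kcal/mol. The class's own record, 94 steps computed alike: a median move of +1.4 kcal/mol, eight of ten from +0.7 kcal/mol to +2.1 kcal/mol: this step lies inside that span. Add the class's median to a barrier at B3LYP-D3(BJ)/def2-SVP: in eight of ten or more of these steps the sum lay within 0.7 kcal/mol of the barrier at B3LYP-D3(BJ)/def2-TZVP; on a next step of the class allow for as much. For this step the sum is 6.2 kcal/mol and the barrier at B3LYP-D3(BJ)/def2-TZVP 5.8 kcal/mol: 0.4 kcal/mol apart, within the allowance; taken as it is, the barrier at B3LYP-D3(BJ)/def2-SVP misses that at B3LYP-D3(BJ)/def2-TZVP by 1.0 kcal/mol; this step is itself among the 94 steps counted.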